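The question asks which bonds change when this bicyclic compound loses dinitrogen, what barrier the step has in two kinds of calculation, and what to allow for on a next step of its class. In the reaction `C[C@]1(C2CC2)C[C@H:6]2[CH:9]=[N:5][C@:4]1(C)[N:8]=[N:1]2>>C[C@]1(C2CC2)C[CH:6]=[CH:9][N:5]=[C:4]1C.[N:1]#[N:8]`, bridgehead C4 carries a methyl group and bridgehead C6 a hydrogen. The step drawn here, read from left to right, is a retro-Diels-Alder loss of dinitrogen from the bicyclic adduct of an azine and an alkene. Next to C4 stands a quaternary ring carbon with a second methyl group and a cyclopropyl group, and next to C6 stands a methylene group that joins that quaternary carbon. C4 and C6 are linked by three two-atom bridges: N8 and N1, double-bonded to each other; N5 and C9, also double-bonded; and the methylene and quaternary carbons. Two bonds break, C4-N8 and N1-C6, and N8-N1 becomes the triple bond of dinitrogen. The other product, `C[C:4]1=[N:5][CH:9]=[CH:6]C[C@]1(C)C1CC1`, is a single six-membered ring. Its new double bonds are C4-N5 and C6-C9, and C9-N5 drops to a single bond. Geometries from B3LYP-D3(BJ)/def2-SVP; on them electronic energies in the gas phase, barriers from the reactant at its lowest located minimum. 6.9 kcal/mol at B3LYP-D3(BJ)/def2-SVP, 10.1 kcal/mol at ωB97M-V/def2-TZVP: this step's barrier moves by +3.2 kcal/mol between the two. Over 376 steps of the class, computed alike, that change has a median of +3.3 kcal/mol; its middle eight tenths run from +2.8 kcal/mol to +3.8 kcal/mol: this step lies inside that span. Take the barrier at B3LYP-D3(BJ)/def2-SVP of a next step computed alike and add the median of its class; the barrier at ωB97M-V/def2-TZVP should lie within 0.5 kcal/mol of that: it held in eight of ten or more of these steps. This step's own barriers, 6.9 kcal/mol at B3LYP-D3(BJ)/def2-SVP and 10.1 kcal/mol at ωB97M-V/def2-TZVP, differ by 3.2 kcal/mol; the sum with the median, 10.2 kcal/mol, is 0.1 kcal/mol off, within the allowance. This step is one of the 376 steps counted.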